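Start with the two molecules as drawn. In `Cl[c:4]1o[cH:7][cH:6][cH:8]1` a five-membered ring holds one oxygen, and C4 beside that oxygen carries the chlorine, while C7 on the other side of the oxygen carries a hydrogen. In `C[C:3](C=O)=[CH2:5]` C3 carries a methyl group and an aldehyde group, and C5 is a plain methylene end.

Which bonds must change? C4-C3 forms and C7-C5 forms. C8-C6 rises to a double bond, and C3-C5, C4-C8 and C7-C6 drop to single bonds. The reacting atoms make a ring of six atoms at the transition state, which is endo and has the aldehyde's carbonyl group turned s-cis to the reacting C3-C5 double bond, and the product is `C[C@@]1(C=O)C[C@@H]2C=C[C@@]1(Cl)O2`, with the oxygen as a bridge.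

How high would the climb be, judged from the structures alone? The forecaster reasoned that C4 and C3 are both substituted carbons and that joining them should cost repulsion on the way up. It reasoned that the chlorine would pull density out of the ring and should weaken its match with the aldehyde-bearing partner. For the reaction energy, the forecaster thought that the ring's special stabilisation would be given up and that the bridged product would be tense, so only a weak release of energy was expected.

An energy needs its convention: unless something else is named, an energy here is an electronic energy at ωB97M-V/def2-TZVP on geometries from B3LYP-D3(BJ)/def2-SVP in the gas phase, and a barrier is counted from the separated molecules.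

From that zero the saddle point stands at a barrier in electronic energy above the separated molecules at ωB97M-V/def2-TZVP//B3LYP-D3(BJ)/def2-SVP in the gas phase that comes to 20.0 kcal/mol. On the height of the climb, the blind forecast of 26.0 kcal/mol for the barrier in electronic energy above the separated molecules at ωB97M-V/def2-TZVP//B3LYP-D3(BJ)/def2-SVP in the gas phase lies 6.0 kcal/mol over the calculated value.

What lies on the product side? The bicyclic product comes with a reaction energy of -13.4 kcal/mol in electronic energy between the separate, relaxed molecules of the two sides at ωB97M-V/def2-TZVP//B3LYP-D3(BJ)/def2-SVP in the gas phase. The blind forecast of -10.0 kcal/mol for the reaction energy in electronic energy between the separate, relaxed molecules of the two sides at ωB97M-V/def2-TZVP//B3LYP-D3(BJ)/def2-SVP in the gas phase lies 3.4 kcal/mol over the calculated value.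

From where else can the same saddle point be counted? The two partners form a complex, and from it the calculation finds a barrier in electronic energy above the complex of the two partners at ωB97M-V/def2-TZVP//B3LYP-D3(BJ)/def2-SVP in the gas phase that comes to 22.0 kcal/mol.

What do other levels make of the same geometries? Set side by side, keeping the structures of the saddle point and of the minima on both sides as B3LYP-D3(BJ)/def2-SVP gave them, the barrier in electronic energy above the separated molecules in the gas phase is 13.1 kcal/mol at B3LYP-D3(BJ)/def2-SVP, 17.5 kcal/mol at B3LYP-D3(BJ)/def2-TZVP, 14.1 kcal/mol at PBE0-D3(BJ)/def2-TZVP and 20.0 kcal/mol at ωB97M-V/def2-TZVP. Against the geometry's own level, in electronic energy in the gas phase, the change from B3LYP-D3(BJ)/def2-SVP to B3LYP-D3(BJ)/def2-TZVP//B3LYP-D3(BJ)/def2-SVP raises the barrier, counted from the separated molecules, by 4.3 kcal/mol. For the other functional, in electronic energy in the gas phase, the change from B3LYP-D3(BJ)/def2-SVP to PBE0-D3(BJ)/def2-TZVP//B3LYP-D3(BJ)/def2-SVP moves the barrier, counted from the separated molecules, by 1.0 kcal/mol, which counts as about the same.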